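Which bonds change in the step `[BH3-:9][NH3+:6].C[C@@H](c1cccc(C#N)c1)[CH:8]=[O:5]>>[BH2:9][NH2:6].C[C@@H](c1cccc(C#N)c1)[CH2:8][OH:5]`, and what barrier belongs to it? The step drawn here, read from left to right, is a transfer of two hydrogens from an amine borane to a carbonyl group. In the amine borane, B9 carries three hydrogens, H9 among them, and a formal negative charge, while its neighbour N6 carries three hydrogens, H6 among them, and a formal positive charge. The carbonyl partner is an aldehyde: C8 bears one hydrogen, is double-bonded to O5, and is joined to a stereogenic carbon that holds a methyl group, a hydrogen and a phenyl ring with a cyano group in the meta position. H9 passes from B9 to C8: B9-H9 breaks and H9-C8 forms. H6 passes from N6 to O5: H6-N6 breaks and H6-O5 forms. C8-O5 drops to a single bond. The organic product is an alcohol, with two hydrogens on C8 and the former H6 on O5. The boron-nitrogen product has two hydrogens on B9, two on N6, and no formal charge on either atom. The barriers told here are electronic energies, all at B3LYP-D3(BJ)/def2-SVP; every barrier is taken from the separated molecules; nothing was optimised in a solvent model: the gas-phase geometries are kept, and the energy in such a model is computed on them as they are. In a conductor-like polarizable continuum model of acetonitrile this step's barrier is 5.3 kcal/mol; in the SMD (solvation model based on density) continuum model of acetonitrile it is 6.6 kcal/mol, and the shift is +1.3 kcal/mol. Among the steps counted for the class, 292 in all, the shift of the barrier has +1.4 kcal/mol as its median and +1.1 kcal/mol to +1.6 kcal/mol as the span of eight in ten; this step is one of the counted; it lies within that span. When a further step of the class is taken up, the class's rule gives that step's barrier in the SMD model of acetonitrile as the one in the conductor-like model of acetonitrile plus 1.4 kcal/mol; the margin on that is 0.3 kcal/mol (so far does the span reach from its median); such a margin leaves each model's own error aside. On the present step 5.3 kcal/mol plus 1.4 kcal/mol comes out at 6.7 kcal/mol; the calculation in the SMD model of acetonitrile gives 6.6 kcal/mol; the two lie 0.1 kcal/mol apart, inside the margin; had nothing been added, 1.3 kcal/mol would lie between the two.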